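`COC(=O)[C:6](C#N)=[N+:8]=[N-:9].C1CC1[C:1]#[CH:2]`

The ring in which the bonds change has five atoms: C6, N8 and N9 of the diazo compound `COC(=O)[C:6](C#N)=[N+:8]=[N-:9]`, and C1 and C2 of the alkyne `C1CC1[C:1]#[CH:2]`. C6 bears a methyl ester group and a cyano group. N8 stands between C6 and the terminal N9. In the alkyne, C1 bears the cyclopropyl ring and C2 bears a hydrogen atom.

What has to happen for the product `COC(=O)[C@@:6]1(C#N)[N:8]=[N:9][C:1](C2CC2)=[CH:2]1` to arise? Two bonds form. C6-C2 forms between the substituted carbon of the diazo compound and the unsubstituted end of the alkyne. N9-C1 forms between the terminal nitrogen and the carbon that holds the cyclopropyl ring. Inside the two partners, C6-N8 drops to a single bond, and C2-C1, drawn as a triple bond in the alkyne, is drawn as a double bond in the product. The whole change reads `COC(=O)[C:6](C#N)=[N+:8]=[N-:9].C1CC1[C:1]#[CH:2]>>COC(=O)[C@@:6]1(C#N)[N:8]=[N:9][C:1](C2CC2)=[CH:2]1`.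

Three questions are open. Where do the atoms of the two new bonds stand at the reactant end of the path, and what is the energy there? Where on the path does the transition state lie? How high is the barrier?

Two conventions are needed for what comes next. For the energies, unless something else is named, an energy here is an electronic energy at B3LYP-D3(BJ)/def2-SVP in the gas phase, and a barrier is counted from the complex of the two partners. For the bonds, bond orders are Wiberg bond orders in the IAO basis.

What is there to look at near the start of the stretch? The two gaps that the ring has to close, from C6 to C2 and from N9 to C1, each with its length and its bond order. In the calculation, at 1% of the stretch of the path in which the bonds change the electronic energy at B3LYP-D3(BJ)/def2-SVP in the gas phase is 14.5 kcal/mol above the complex of the two partners, with C6-C2 at 2.58 Å (bond order 0.05), N9-C1 at 2.53 Å (0.06).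

Do the bond changes come in separate episodes along the way? Along the path the bonds change in one stage.

Where does the top of the path lie? On the computed path, the transition state comes at 35% of the stretch of the path in which the bonds change. As for its character, judged by how far the bond changes have come, the transition state is early.

The next place to look lies beyond the top, where the same two distances and the same two bond orders can be read again beside the energy. There, at 48% of the stretch of the path in which the bonds change the electronic energy at B3LYP-D3(BJ)/def2-SVP in the gas phase is 21.0 kcal/mol above the complex of the two partners, with C6-C2 at 2.08 Å (bond order 0.48), N9-C1 at 2.06 Å (0.48).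

Where does each of the new bonds pass the middle of its change? For the carbon-carbon bond, C6-C2 reaches half of its change at 49% of the stretch of the path in which the bonds change. For the nitrogen-carbon bond, N9-C1 reaches half of its change at 52% of that stretch.

How high is the top itself? The optimised saddle point stands for a 23.6 kcal/mol barrier in electronic energy above the complex of the two partners at B3LYP-D3(BJ)/def2-SVP in the gas phase. A second evaluation on the same geometries yields a 25.8 kcal/mol barrier in electronic energy above the complex of the two partners at ωB97M-V/def2-TZVP//B3LYP-D3(BJ)/def2-SVP in the gas phase.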